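Start with the groups in `COC(=O)[C:7](C)=[N+:9]=[N-:6].FC(F)(F)[C:4]#[CH:1]>>COC(=O)[C@:7]1(C)[N:9]=[N:6][C:4](C(F)(F)F)=[CH:1]1`: the diazo carbon C7 carries a methyl group and a methyl ester, attached through the ester's carbonyl carbon. The alkyne carbon C4 carries a trifluoromethyl group, and its partner C1 carries one hydrogen. As drawn, from left to right, this step is a 1,3-dipolar cycloaddition of a diazo compound to an alkyne.

The diazo compound is an open chain. C7 has three neighbours, the methyl carbon, the carbonyl carbon and N9, and it is drawn with a double bond to N9. N9 is the middle atom of the diazo unit and bears the formal plus charge. N6 is the outer nitrogen, bonded to N9 alone, and bears the formal minus charge. The alkyne is a three-carbon molecule with its triple bond between C1 and C4, the hydrogen at one end and the trifluoromethyl group at the other.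

Two bonds form between the molecules. C7 is the carbon of the diazo unit and it takes C1, the alkyne carbon with the hydrogen: the new bond is C7-C1. N6 takes C4, the alkyne carbon with the trifluoromethyl group: the new bond is N6-C4. C7-N9 drops to a single bond, and C1-C4 goes from a triple bond to a double bond. N9-N6 is drawn double on both sides of the arrow.

The product is a ring of five atoms, running C7, N9, N6, C4, C1, with no formal charges. C7 now bears four different neighbours and is drawn with one configuration.

On geometries from B3LYP-D3(BJ)/def2-SVP throughout: electronic energies in the gas phase, with barriers from the separated molecules. At M06-2X/def2-TZVP this step's barrier is 14.4 kcal/mol, at ωB97M-V/def2-TZVP 12.6 kcal/mol: a move by -1.8 kcal/mol. Eight of ten of the 226 steps of its class computed alike show a move between -2.4 kcal/mol and -1.4 kcal/mol, with a median of -1.9 kcal/mol: this step lies inside that span. Add the class's median to a barrier at M06-2X/def2-TZVP: in eight of ten or more of these steps the sum lay within 0.5 kcal/mol of the barrier at ωB97M-V/def2-TZVP; on a next step of the class allow for as much. Held against this step: the sum, 12.5 kcal/mol, lies 0.1 kcal/mol from the barrier at ωB97M-V/def2-TZVP, 12.6 kcal/mol: inside the allowance.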